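The step as drawn is `C[C:8]1=[CH:6][CH2:1][CH:5]=[C:2](C(=O)C(F)(F)F)[CH2:7]1>>C[c:8]1[cH:6][cH:1][cH:5][c:2](C(=O)C(F)(F)F)[cH:7]1.[H][H]`. As drawn, from left to right, this step is a loss of dihydrogen from a cyclohexa-1,4-diene to an arene. In the reactant `C[C:8]1=[CH:6][CH2:1][CH:5]=[C:2](C(=O)C(F)(F)F)[CH2:7]1`, the reacting ring carbons are the two methylene carbons C1 and C7, which stand opposite each other in the six-membered ring. C7 lies between the two substituted ring carbons: C8 carries a methyl group, and C2 carries a trifluoroacetyl group, a ketone carbonyl with a trifluoromethyl group on it. C1 lies between C6 and C5, each of which bears one hydrogen. The ring double bonds of the reactant are C6-C8 and C2-C5. C1 gives up H1 as the H1-C1 bond breaks, C7 gives up H7 as the C7-H7 bond breaks, and the H1-H7 bond forms, giving the dihydrogen `[H][H]`. C1-C6, C1-C5, C8-C7 and C7-C2 gain double-bond character. What is new in `C[c:8]1[cH:6][cH:1][cH:5][c:2](C(=O)C(F)(F)F)[cH:7]1` is the arene ring, in which C1 and C7 each bear a single hydrogen. On geometries from B3LYP-D3(BJ)/def2-SVP throughout: electronic energies in the gas phase, with barriers from the reactant at its lowest located minimum. 48.9 kcal/mol at B3LYP/def2-SVP, 46.5 kcal/mol at B3LYP-D3(BJ)/def2-SVP: this step's barrier moves by -2.4 kcal/mol between the two. That move has a median of -2.3 kcal/mol in its class (100 steps computed alike) and runs from -2.5 kcal/mol to -1.9 kcal/mol in eight of ten: this step lies inside that span. Take the barrier at B3LYP/def2-SVP of a next step computed alike and add the median of its class; the barrier at B3LYP-D3(BJ)/def2-SVP should lie within 0.4 kcal/mol of that: eight of ten or more of the counted steps lay inside. Left as it stands, this step's 48.9 kcal/mol at B3LYP/def2-SVP lies 2.4 kcal/mol from its barrier at B3LYP-D3(BJ)/def2-SVP; the sum with the median, 46.6 kcal/mol, is 0.1 kcal/mol off, within the allowance. This step is itself among the 100 steps counted.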